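Which bonds have to be made and broken in `CC(=O)[CH:7]=[N+:4]=[N-:1].CC[CH:6]=[S:3]>>CC[C@@H:6]1[N:1]=[N:4][C@@H:7](C(C)=O)[S:3]1`?

The step drawn here, read from left to right, is a 1,3-dipolar cycloaddition of a diazo compound to a thiocarbonyl group.

Two bonds form, C7-S3 and N1-C6. No atom leaves its partner: C7-N4 drops to a single bond, and S3-C6 drops to a single bond.

What are the two molecules? The first is a diazo ketone. Its C7 carries one hydrogen and an acetyl group and is double-bonded to N4, which is double-bonded to the terminal N1. N4 bears the formal positive charge and N1 the formal negative charge. The second is a thioaldehyde, in which C6 carries one hydrogen and an ethyl group and is double-bonded to S3.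

What does the product look like? It is a five-membered ring of S3, C6, N1, N4 and C7, and N1 and N4 carry no formal charge in it. The ethyl group stands on C6 and the acetyl group on C7, and both carbons are drawn as stereocentres.

A barrier is counted from the separated molecules; all barriers rest on electronic energies from B3LYP-D3(BJ)/def2-SVP; the geometries are those optimised in the gas phase, and a solvent model enters by single-point energies on them.

For this step a barrier of 6.6 kcal/mol in a conductor-like polarizable continuum model of acetonitrile stands beside one of 5.9 kcal/mol in the SMD (solvation model based on density) continuum model of acetonitrile; that makes a shift of -0.7 kcal/mol.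

Among the steps counted for the class, 48 in all, eight of ten shifts lie from -0.9 kcal/mol to -0.1 kcal/mol, around a median of -0.6 kcal/mol; this step belongs to those counted and lies within that span.

As for a further step of this class, the estimate of the barrier in the SMD model of acetonitrile is the value in the conductor-like model of acetonitrile less 0.6 kcal/mol, the margin being 0.5 kcal/mol (so far does the span reach from its median); that margin is on the change of model alone; with 0.5 kcal/mol of margin on 0.6 kcal/mol, eight cases of ten share the sign of the shift, while its size runs from -0.9 kcal/mol to -0.1 kcal/mol.

Taking this step as the case, 6.6 kcal/mol less 0.6 kcal/mol is 6.0 kcal/mol; the barrier computed in the SMD model of acetonitrile is 5.9 kcal/mol, a distance of 0.1 kcal/mol, inside the margin; the barrier in the conductor-like model of acetonitrile, left as it is, lies 0.7 kcal/mol from the value computed in the SMD model of acetonitrile.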